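`CC(=O)[C:9]#[N+:1][O-:3].c1ccc([CH:2]=[CH2:4])nc1`

Take this step and ask what you have to make and break between C9, C2, O3 and C4: `CC(=O)[C:9]#[N+:1][O-:3].c1ccc([CH:2]=[CH2:4])nc1>>CC(=O)[C:9]1=[N:1][O:3][CH2:4][C@H:2]1c1ccccn1`. The step drawn here, read from left to right, is a 1,3-dipolar cycloaddition of a nitrile oxide to an alkene. You need two new bonds: C9-C2 forms, and O3-C4 forms. Is any connection between atoms gone? None is. C2-C4 drops to a single bond, and C9-N1 is drawn double where it was triple. What do you have on the left? `CC(=O)[C:9]#[N+:1][O-:3]` is the nitrile oxide: C9 carries an acetyl group and is triple-bonded to N1, N1 carries the positive formal charge, and O3, bonded to N1, carries the negative one. Its partner `[CH2:4]=[CH:2]c1ccccn1` is a pyridine ring with a vinyl group on the ring carbon next to the ring nitrogen; C2 is the vinyl carbon on the ring, and C4 is the methylene end. And on the right? `CC(=O)[C:9]1=[N:1][O:3][CH2:4][C@H:2]1c1ccccn1` is a single molecule with a new five-membered ring, running C9, N1, O3, C4, C2, and N1 and O3 carry no formal charge. What sits at C2? The pyridine ring and one hydrogen, and C2 is a stereocentre, drawn with one configuration. The energies are electronic, in the gas phase; both levels are run on one set of geometries, from B3LYP-D3(BJ)/def2-SVP; a reaction energy is the difference between the separate, relaxed molecules of the two sides. For this step the calculation gives a reaction energy of -45.6 kcal/mol at B3LYP-D3(BJ)/def2-SVP and of -52.4 kcal/mol at ωB97M-V/def2-TZVP; the shift is -6.8 kcal/mol. Among the 1,539 steps counted for this class, shifts run from -9.6 kcal/mol to -5.8 kcal/mol in eight cases of ten, with a median of -7.2 kcal/mol; this step is among those counted and lies inside that span. As to a further step of the class, the estimate of the reaction energy at ωB97M-V/def2-TZVP is the value at B3LYP-D3(BJ)/def2-SVP less 7.2 kcal/mol; the margin is 2.4 kcal/mol (how far the span above reaches from its median); the margin tells how well the one level can stand in for the other in this class, not how accurate either is. Applied to this step, the rule turns -45.6 kcal/mol into -52.8 kcal/mol (less 7.2 kcal/mol), against -52.4 kcal/mol at ωB97M-V/def2-TZVP, a gap of 0.4 kcal/mol, inside the margin.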